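`CC(=O)OC[C:6](COC(C)=O)=[CH:1][CH2:2][N:9]=[N+:3]=[N-:7]`

N7-C6 forms in this reaction: `CC(=O)OC[C:6](COC(C)=O)=[CH:1][CH2:2][N:9]=[N+:3]=[N-:7]>>CC(=O)OC[C:6](COC(C)=O)([CH:1]=[CH2:2])[N:7]=[N+:3]=[N-:9]`. N9-C2 breaks in the same step. As drawn, from left to right, this step is a [3,3]-sigmatropic shift of an allylic azide (Winstein rearrangement). In the reactant, C6 is the alkene carbon with no hydrogen on it. It bears two acetoxymethyl groups, each a methylene joined to the oxygen of an acetate ester, and it is double-bonded to C1. C1 carries one hydrogen and is joined to C2, a methylene carbon that holds the azide through N9. The azide runs N9, N3, N7: N9 is the inner nitrogen, N3 is the central one with the formal positive charge, and N7 is the terminal one with the formal negative charge. The reacting atoms make an open chain as drawn, C6, C1, C2, N9, N3, N7. N7-C6 joins the two ends of that chain, and N9-C2 is the bond at its middle. C1-C6 drops to a single bond and C2-C1 rises to a double bond. New in the product is a C6 with four neighbours: N7, C1 and the two methylene carbons of the acetoxymethyl groups. C1 and C2 make a vinyl group on C6, and the azide has N7 as its inner nitrogen and N9 as its terminal one, now with the formal negative charge. Gas phase, electronic energies, barriers from the reactant at its lowest located minimum; the geometries come from B3LYP-D3(BJ)/def2-SVP. This step's barrier reads 26.7 kcal/mol at B3LYP/def2-SVP and 24.0 kcal/mol at B3LYP-D3(BJ)/def2-SVP, a move by -2.7 kcal/mol. Its class, 71 steps computed alike, has a median of -2.7 kcal/mol for that change, with eight of ten from -3.1 kcal/mol to -2.0 kcal/mol: this step lies inside that span. For a next step of this class computed alike, add the class's median to its barrier at B3LYP/def2-SVP and allow 0.7 kcal/mol either way for the barrier at B3LYP-D3(BJ)/def2-SVP: in the class itself that held for eight of ten or more of the steps. This step itself: 26.7 kcal/mol at B3LYP/def2-SVP against 24.0 kcal/mol at B3LYP-D3(BJ)/def2-SVP, 2.7 kcal/mol apart; with the median added 24.0 kcal/mol, 0.0 kcal/mol apart: within the allowance. This step does not belong to the 71 steps counted.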